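Look at the two molecules as drawn before you think about any energy. The diene `[CH2:6]=[CH:7][C:9](=[CH2:3])Cl` carries its chlorine on C9, an inner carbon, and its two methylene ends are C3 and C6. The partner `[CH2:4]=[CH:2]C(=O)NC` has the methylamide group on C2, while C4 is a bare methylene end. What must happen? C6-C4 forms and C3-C2 forms, so a six-membered ring closes. C7-C9 rises to a double bond. C6-C7, C9-C3 and C4-C2 each drop to a single bond. In the product the amide-bearing C2 is joined to C3, the neighbour of the chlorine-bearing C9.

How high would you put the climb with nothing but these drawings? The forecaster reasoned that the amide group pulls electron density out of the alkene, but that its nitrogen gives some of it back to the carbonyl. It thought the chlorine should act as a weak donor and a weak acceptor alike, so that the diene would get little help. From this it expected a barrier on the upper side for a cycloaddition of this sort. For the reaction energy the forecaster argued that trading two pi bonds for two sigma bonds should release a great deal of energy.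

Now you need a convention: barriers are counted from the separated molecules; unless something else is named they are given in electronic energy, in the gas phase, at ωB97M-V/def2-TZVP//B3LYP-D3(BJ)/def2-SVP. With that fixed, the saddle point, an endo ring of six reacting atoms, stands at a barrier in electronic energy above the separated molecules at ωB97M-V/def2-TZVP//B3LYP-D3(BJ)/def2-SVP in the gas phase that comes to 18.0 kcal/mol. On the height of the climb, the blind forecast of 22.0 kcal/mol for the barrier in electronic energy above the separated molecules at ωB97M-V/def2-TZVP//B3LYP-D3(BJ)/def2-SVP in the gas phase came out 4.0 kcal/mol too high. For the product side the calculation finds a -48.3 kcal/mol reaction energy in electronic energy between the separate, relaxed molecules of the two sides at ωB97M-V/def2-TZVP//B3LYP-D3(BJ)/def2-SVP in the gas phase. The blind forecast of -40.0 kcal/mol for the reaction energy in electronic energy between the separate, relaxed molecules of the two sides at ωB97M-V/def2-TZVP//B3LYP-D3(BJ)/def2-SVP in the gas phase came out 8.3 kcal/mol too high.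

Is that one barrier the only number you can quote for this saddle point? Set the levels side by side: keeping the structures of the saddle point and of the minima on both sides as B3LYP-D3(BJ)/def2-SVP gave them, the barrier in electronic energy above the separated molecules in the gas phase is 11.0 kcal/mol at B3LYP-D3(BJ)/def2-SVP, 11.1 kcal/mol at B3LYP-D3(BJ)/6-31G(d), 17.1 kcal/mol at M06-2X/def2-TZVP, 15.6 kcal/mol at ωB97X-D/def2-SVP and 18.0 kcal/mol at ωB97M-V/def2-TZVP. Take the shifts against the geometry's own level one at a time. To begin, in electronic energy in the gas phase, the change from B3LYP-D3(BJ)/def2-SVP to B3LYP-D3(BJ)/6-31G(d)//B3LYP-D3(BJ)/def2-SVP moves the barrier, counted from the separated molecules, by 0.1 kcal/mol, which counts as about the same. Next, in electronic energy in the gas phase, the change from B3LYP-D3(BJ)/def2-SVP to ωB97X-D/def2-SVP//B3LYP-D3(BJ)/def2-SVP raises the barrier, counted from the separated molecules, by 4.6 kcal/mol. And finally, in electronic energy in the gas phase, the change from B3LYP-D3(BJ)/def2-SVP to M06-2X/def2-TZVP//B3LYP-D3(BJ)/def2-SVP raises the barrier, counted from the separated molecules, by 6.2 kcal/mol.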